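I start from the step as drawn: `C[C@:1]1(C(F)F)[CH:5]=[CH:7][C:9]1=O>>C/[C:1](C(F)F)=[CH:5]\[CH:7]=[C:9]=O`. C9-C1 has to break. No new bond forms between atoms that were apart. C9-C7 rises to a double bond. C5-C1 rises to a double bond. C7-C5 drops to a single bond.

Now I read the atoms. The reactant is a four-membered ring of C1, C5, C7 and C9. C1 carries a methyl group and a difluoromethyl group. C5 and C7 carry one hydrogen each. The carbonyl oxygen stays on C9 in both drawings. The product has no ring. It is an open chain from C1 to C9, and it ends in the carbon-oxygen double bond at C9.

The step drawn here, read from left to right, is an electrocyclic ring opening of a cyclobutenone to a vinylketene.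

I fix the geometries now. The saddle point and the minima on both sides were optimised at B3LYP-D3(BJ)/def2-SVP. Every other level here is a single point on those geometries. That leaves me with three questions. How high is the barrier at each level? Where does the product lie against the reactant at each level? How far apart do the levels put the barrier?

Unless something else is named, barriers are counted from the reactant at its lowest located minimum and given in electronic energy, in the gas phase, at B3LYP-D3(BJ)/def2-SVP. I take the geometry's own level to begin with. The step faces a barrier that comes to 27.9 kcal/mol above the reactant at its lowest located minimum, in electronic energy at B3LYP-D3(BJ)/def2-SVP in the gas phase. Now the two single points, one after the other. The calculation assigns the step a barrier that comes to 31.2 kcal/mol above the reactant at its lowest located minimum, in electronic energy at ωB97M-V/def2-TZVP//B3LYP-D3(BJ)/def2-SVP in the gas phase. The remaining level leaves the step with a barrier that comes to 31.5 kcal/mol above the reactant at its lowest located minimum, in electronic energy at ωB97X-D/def2-TZVP//B3LYP-D3(BJ)/def2-SVP in the gas phase.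

I turn to the two ends of the path, in the same order of levels. The step has a reaction energy of -6.1 kcal/mol between the reactant and the product, each at its lowest located minimum, in electronic energy at B3LYP-D3(BJ)/def2-SVP in the gas phase. Next stands a reaction energy of -3.5 kcal/mol between the reactant and the product, each at its lowest located minimum, in electronic energy at ωB97M-V/def2-TZVP//B3LYP-D3(BJ)/def2-SVP in the gas phase. The third level brings a reaction energy of -4.3 kcal/mol between the reactant and the product, each at its lowest located minimum, in electronic energy at ωB97X-D/def2-TZVP//B3LYP-D3(BJ)/def2-SVP in the gas phase.

Last come the shifts against the geometry's own level, and I keep the order. In electronic energy in the gas phase, the change from B3LYP-D3(BJ)/def2-SVP to ωB97M-V/def2-TZVP//B3LYP-D3(BJ)/def2-SVP raises the barrier, counted from the reactant at its lowest located minimum, by 3.3 kcal/mol. Then I take the remaining level. In electronic energy in the gas phase, the change from B3LYP-D3(BJ)/def2-SVP to ωB97X-D/def2-TZVP//B3LYP-D3(BJ)/def2-SVP raises the barrier, counted from the reactant at its lowest located minimum, by 3.6 kcal/mol.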